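The reaction as drawn is `CCCCN/C(=N\CCCC)[C@H:3]1Oc2ccccc2OC1.[N:9]1(C(c2c(cccc2)C1=O)=O)[O:2]>>CCCC/N=C(\NCCCC)[C:3]1Oc2ccccc2OC1.[N:9]1([OH:2])C(=O)c2ccccc2C1=O`. In the substrate, C3 belongs to a six-membered ring fused to a benzene ring. C3 bears H3, one ring oxygen, a ring methylene and the amidine carbon, whose two nitrogens each carry a butyl group. In the phthalimide oxyl, O2 is bonded to N9, the imide nitrogen between two carbonyl groups, and O2 carries the unpaired electron. On the right of the arrow, the former H3 is bonded to O2, and C3 is a carbon radical. The C3-H3 bond breaks and the H3-O2 bond forms.

The drawing shows a hydrogen atom transfer to the phthalimide N-oxyl radical.

The forecaster was given the drawings, the bonds that change, the method and the questions, and no number. The forecaster reasoned that the ring oxygen and the amidine pi system would both stabilise a radical at C3. It argued that the carbon-hydrogen bond should be noticeably weaker than the oxygen-hydrogen bond being formed. The forecaster assumed that the electron-rich substrate would donate some charge to the electrophilic oxyl radical at the saddle point. The forecaster judged that a tertiary C3 and a partly aligned amidine would work against these advantages. The forecaster reasoned that lost zero-point energy in the stretching mode would bring the barrier down, while a tighter transition state would raise the free energy by a smaller amount. The forecaster pictured a somewhat early but fairly central transition state. It expected C3-H3 and H3-O2 to be close in length, with H3-O2 substantially longer than its final length.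

OrbMol v2 (a neural network potential) yielded the energies and geometries. The potential mimics ωB97M-V with def2-TZVPD. A small network trained on like steps at the potential's target DFT level corrected each electronic energy. Gas-phase free energy (1 atm, 298 K, Grimme's treatment of low modes) is meant, measured from the two partners' complex.

The computation shows a 17.3 kcal/mol barrier. The blind forecast of 10.5 kcal/mol for the barrier came out 6.8 kcal/mol too low. The step comes with a 2.7 kcal/mol reaction energy from the first minimum to the last, where the products lie together as one complex. At this level and between these complexes the step is uphill, so the guess of a noticeably weaker carbon-hydrogen bond is not borne out. Only one starting arrangement and conformer of the partners was followed.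

At the oxyl oxygen, the computed structures have N9-O2 of length 1.25 Å in the path's first minimum, N9-O2 at 1.32 Å at the transition state and N9-O2 at 1.36 Å at the product end. For the breaking bond, the optimised structures have C3-H3 of length 1.09 Å in the path's first minimum and C3-H3 at 1.32 Å in the transition state. The forecast of 1.28 Å for C3-H3 came out 0.04 Å too short. The forming bond appears with H3-O2 measuring 0.98 Å at the path's product end and H3-O2 at 1.23 Å at the saddle point. The guess of 1.26 Å for H3-O2 turned out 0.03 Å too long. Not drawn is a hydrogen bond at the end, from the former H3 to a bridging oxygen (two bonds from C3). Thermal terms were taken from the uncorrected potential.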